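Reading the drawn reaction `Cl[C:4]#[N+:8][N-:5]c1ccccc1.CN(C)C(=O)[C:9]#[N:7]>>CN(C)C(=O)[c:9]1[n:5](-c2ccccc2)[n:8][c:4](Cl)[n:7]1` outward from the reacting atoms, a chlorine sits on C4, a phenyl ring sits on N5, and N8 stands between those two atoms and carries no group. In the other molecule, C9 is joined to the carbonyl carbon of the dimethylamide group, and N7 is the end of the cyano group and carries nothing. As drawn, from left to right, this step is a 1,3-dipolar cycloaddition of a nitrile imine to a cyano group. Partner A is `Cl[C:4]#[N+:8][N-:5]c1ccccc1`, which bears C4, N5 and N8, and partner B is `CN(C)C(=O)[C:9]#[N:7]`, which bears N7 and C9.

Two bonds have to form, C4-N7 and N5-C9. The drawn product `CN(C)C(=O)[c:9]1[n:7][c:4](Cl)[n:8][n:5]1-c1ccccc1` holds a ring of five atoms, with the chlorine, the phenyl ring and the dimethylamide group all still in place. C4-N8 and N7-C9 are triple on the left and sit in that ring on the right. How close are the reacting ends at the saddle point? Which partner gives electrons? What does it cost to bend each partner into shape? How high is the barrier, and where does the step end?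

The optimised transition state has 2.14 Å for C4-N7 and 2.33 Å for N5-C9 at the transition state. The path ends with a C4-N7 distance of 1.36 Å at the product end of the path and an N5-C9 distance of 1.37 Å. The bond orders are of Wiberg's kind, in the IAO basis and the charges are IAO charges, at B3LYP-D3(BJ)/def2-SVP. At the saddle point the new bonds stand at a C4-N7 bond order of 0.26 at the transition state and an N5-C9 bond order of 0.18. The drawn triple bonds stand at a C4-N8 bond order of 2.00 and an N7-C9 bond order of 2.62. The two forming bonds have made 17% of their change in bond order on average, and the transition state is early. In the calculation, the path runs in one stage.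

Now the flow of electrons. Partner A has given up 0.04 e of charge at the transition state, and partner B has taken up 0.04 e of charge at the transition state. The frontier orbitals point the same way: the gap from the HOMO of partner A to the LUMO of partner B at B3LYP-D3(BJ)/def2-SVP, 4.6 eV, is smaller than the gap from the HOMO of partner B to the LUMO of partner A at B3LYP-D3(BJ)/def2-SVP, 5.1 eV.

Next comes the cost of bending, which needs an energy scale. Unless something else is named, an energy here is an electronic energy at ωB97M-V/def2-TZVP on geometries from B3LYP-D3(BJ)/def2-SVP in the gas phase and a barrier is counted from the complex of the two partners. For the two molecules, the electronic distortion energy of partner B at B3LYP-D3(BJ)/def2-SVP in the gas phase, 1.9 kcal/mol, is smaller than that of partner A, 11.3 kcal/mol. Once bent, the partners meet with an electronic interaction energy of -15.9 kcal/mol between the two distorted partners at the transition state at B3LYP-D3(BJ)/def2-SVP in the gas phase.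

How high is the climb? The calculation gives a barrier of 9.7 kcal/mol in electronic energy above the complex of the two partners at ωB97M-V/def2-TZVP//B3LYP-D3(BJ)/def2-SVP in the gas phase. The step closes with a -82.1 kcal/mol reaction energy in electronic energy between the minima at the two ends of the path at ωB97M-V/def2-TZVP//B3LYP-D3(BJ)/def2-SVP in the gas phase.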